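I start from the drawing, `C[Si](C)(C)O[CH2:1][C:2](=[O:6])[N-:7][Cl:4]>>C[Si](C)(C)O[CH2:1][N:7]=[C:2]=[O:6].[Cl-:4]`, and list the bonds: C1-N7 forms, C1-C2 breaks, N7-Cl4 breaks. As drawn, from left to right, this step is a Hofmann rearrangement of an N-haloamide anion to an isocyanate and a halide ion.

C1 is a methylene carbon. It bears the oxygen of the trimethylsilyl ether on one side and the carbonyl carbon C2 on the other. N7 carries the formal negative charge and the chlorine Cl4. So C1 has to move from C2 to N7, and chloride has to leave that same nitrogen. C2-N7 rises to a double bond. The products are `C[Si](C)(C)OCN=C=O` and `[Cl-]`.

I have three questions. Do all three bonds change in the same stage, or does chloride leave in a stage of its own? How far has each bond come at the saddle point? Where does the negative charge go?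

I take the lengths now. The reactant has C1-C2 at 1.54 Å at the reactant end of the path and N7-Cl4 at 1.82 Å. The saddle point carries a single imaginary frequency of 440i cm-1. Its geometry has 2.18 Å for C1-N7 and 1.74 Å for C1-C2 and 2.39 Å for N7-Cl4 at the transition state. For the new bond, the end point is C1-N7 at 1.45 Å at the product end of the path.

Next I need progress. Bond orders are Wiberg bond orders in the IAO basis and charges are IAO charges, at B3LYP-D3(BJ)/ma-def2-SVP (with p functions on hydrogen). I go bond by bond. N7-Cl4 has made 62% of its change in bond order at the transition state, and C1-C2 has made 36% of its change in bond order. For the new bond, C1-N7 has made 18% of its change in bond order. Along the path N7-Cl4 changes before C1-N7, and along the path C1-N7 lags behind C1-C2. That settles my first question: along the path the bonds change in one stage. The three forming and breaking bonds have made 39% of their change in bond order on average at the transition state, and the transition state is early.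

Now the charge. I look at the chlorine: a charge of -0.15 e on Cl4 at the reactant end of the path, then a charge of -0.69 e on Cl4 at the transition state. I put the nitrogen beside it: a charge of -0.54 e on N7 at the reactant end of the path, then a charge of -0.36 e on N7 at the transition state.

Only the energies remain. The level here is ωB97M-V/def2-TZVP//B3LYP-D3(BJ)/ma-def2-SVP (with p functions on hydrogen) in a conductor-like polarizable continuum model of water and the kind of energy free energy (harmonic, 1 atm), save where another is named; a barrier is measured from the minimum at the reactant end of the path; the geometries were optimised in that medium too. The climb comes out as a barrier of 18.6 kcal/mol at ωB97M-V/def2-TZVP//B3LYP-D3(BJ)/ma-def2-SVP (with p functions on hydrogen) in a conductor-like polarizable continuum model of water, in free energy (harmonic, 1 atm), above the minimum at the reactant end of the path. The whole step comes with a -43.9 kcal/mol reaction energy at ωB97M-V/def2-TZVP//B3LYP-D3(BJ)/ma-def2-SVP (with p functions on hydrogen) in a conductor-like polarizable continuum model of water, in free energy (harmonic, 1 atm), between the minima at the two ends of the path.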